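Which bonds have to be made and broken in `Clc1cs[c:5]([N:9]=[N+:2]=[N-:7])[n:3]1>>Clc1cs[c:5]2[n:9][n:2][n:7][n:3]12`, and does N3 end up joined to N7?

As drawn, from left to right, this step is an azide-tetrazole ring closure.

One bond forms: N3-N7 closes, and no bond has to be broken. C5-N9 gains double-bond character, and C5-N3 and N9-N2 drop to single bonds.

What is the molecule on the left? It is an azide on a thiazole ring, a five-membered ring of sulfur, C5, N3 and two further carbons. C5 stands between the sulfur and N3 and carries the chain N9, N2, N7, with a formal positive charge on N2 and a formal negative charge on N7.

What sits at the two atoms that meet? N3 is the ring nitrogen, bonded to C5 and to the carbon bearing chlorine. N7 is the open end of the chain and carries no substituent.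

And the molecule on the right? It is a fused bicycle with no formal charges: a new five-membered tetrazole ring of C5, N9, N2, N7 and N3 shares C5 and N3 with the thiazole ring.

The energies are electronic, in the gas phase; a reaction energy is the difference between the reactant and the product, each at its lowest located minimum; only the level of the energy changes: the geometries are those of B3LYP-D3(BJ)/def2-SVP.

For this step the calculation gives a reaction energy of 6.5 kcal/mol at M06-2X/def2-TZVP and of 3.7 kcal/mol at ωB97M-V/def2-TZVP, a shift of -2.8 kcal/mol.

Within the class, over 401 counted steps, the shift has a median of -2.4 kcal/mol, eight of ten from -2.9 kcal/mol to -2.2 kcal/mol; this step is among those counted and lies inside that span.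

For a further step of this class, the estimate of the reaction energy at ωB97M-V/def2-TZVP is the value at M06-2X/def2-TZVP less 2.4 kcal/mol, give or take 0.5 kcal/mol, that span's farthest reach from its median; that margin is on the change of level alone.

On this step: 6.5 kcal/mol less 2.4 kcal/mol gives 4.1 kcal/mol, where ωB97M-V/def2-TZVP gives 3.7 kcal/mol; 0.4 kcal/mol apart, inside the margin.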